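Which bonds have to be made and broken in `COC/[N:9]=[CH:7]/[C:2]1=[C:3]([CH3:6])CCCC1>>COC[NH:9]/[CH:7]=[C:2]1/CCCC[C:3]1=[CH2:6]`? As drawn, from left to right, this step is a [1,5] sigmatropic shift of hydrogen from a methyl group, cis to the imine carbon and facing the lone pair of nitrogen, to the nitrogen of a 1-azadiene, giving a dienamine. You have one bond to make, H6-N9, and one to break, H6-C6. What is the reactant? It is a six-membered carbon ring with a double bond, C3-C2, in it. C3 carries the methyl carbon C6, which holds H6. C2 carries C7, a carbon with one hydrogen of its own, and C7 is double-bonded to N9. On N9 stands a methoxymethyl group, joined through its methylene carbon. C6 and N9 are the two ends of the chain C6, C3, C2, C7, N9. And the product? C6-C3 rises to a double bond, which leaves C6 a methylene end on the ring. C3-C2 drops to a single bond. C2-C7 rises to a double bond outside the ring. C7-N9 drops to a single bond, and N9 now bears the former H6, C7 and the methoxymethyl group. Gas phase, electronic energies, barriers from the reactant at its lowest located minimum; the geometries come from B3LYP-D3(BJ)/def2-SVP. The barrier of this step: 28.0 kcal/mol at B3LYP-D3(BJ)/def2-SVP; 32.1 kcal/mol at ωB97M-V/def2-TZVP; the move, +4.1 kcal/mol. The median move among 193 steps of its class computed alike is +4.1 kcal/mol; eight of ten are found in the span from +3.4 kcal/mol to +4.7 kcal/mol: this step lies inside that span. For a next step computed alike expect the barrier at ωB97M-V/def2-TZVP within 0.7 kcal/mol of its barrier at B3LYP-D3(BJ)/def2-SVP plus the class's median: it held in eight of ten or more of these steps. This step's own barriers, 28.0 kcal/mol at B3LYP-D3(BJ)/def2-SVP and 32.1 kcal/mol at ωB97M-V/def2-TZVP, differ by 4.1 kcal/mol; the median puts the sum at 32.1 kcal/mol, a distance of 0.0 kcal/mol: within the allowance. This step belongs to the 193 steps counted.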